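`C[C:6]#[N+:4][O-:8].CO/[CH:2]=[CH:7]\C`

C6-C2 forms and O8-C7 forms: those are the two new bonds to make, and as drawn nothing has to be cut outright. In the same step C6-N4 drops to a double bond and C2-C7 drops to a single bond, while N4 stays joined to O8. On one line, the reaction is `C[C:6]#[N+:4][O-:8].CO/[CH:2]=[CH:7]\C>>CO[C@H:2]1[C:6](C)=[N:4][O:8][C@H:7]1C`.

One molecule is acetonitrile oxide, `C[C:6]#[N+:4][O-:8]`. Its reacting part is a chain of three atoms, C6, N4 and O8, drawn with a formal plus charge on N4 and a formal minus charge on O8. C6 is triple-bonded to N4 and carries a methyl group; N4 and O8 carry no substituent.

The other molecule is methyl propenyl ether, `CO/[CH:2]=[CH:7]\C`. Its double bond runs between C2 and C7, and each of these carbons carries one hydrogen and one group. C2 holds the methoxy group through that group's oxygen, and C7 holds a methyl group. Both groups are drawn on the same side of the double bond.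

The product is `CO[C@H:2]1[C:6](C)=[N:4][O:8][C@H:7]1C`, a five-membered ring. Going round it, the atoms are C2, C6, N4, O8 and C7, and C7 is joined back to C2. The formal charges of the starting chain are gone. The methyl group from C6 stays on C6, which now carries the ring's double bond to N4. The methoxy group stays on C2, which sits between C6 and C7 and keeps its hydrogen. The second methyl group stays on C7, the ring carbon attached to the ring oxygen O8, and C7 also keeps its hydrogen. C2 and C7 are drawn as neighbouring stereocentres. Going round the ring, the two methyl-bearing carbons have the methoxy-bearing carbon between them.

This reaction's class has a card, which rests on 43 reactions of our own computing; each is, as drawn, a 1,3-dipolar cycloaddition of a nitrile oxide to an alkene, and has a path that joins its two ends; all of them pair a nitrile oxide with a (Z)-1,2-disubstituted alkene, and vary in the group on the nitrile oxide's carbon and in the (Z) group across the double bond from the methyl group. At ωB97M-V/def2-TZVP//B3LYP-D3(BJ)/def2-SVP in the gas phase, all energies are electronic; a barrier counts from the separated molecules. From 7.0 kcal/mol to 14.9 kcal/mol run the middle eight tenths of the card's barriers; the median of all is 10.3 kcal/mol. With each member left out in turn, the median of the others misses its barrier by 2.7 kcal/mol on the mean and comes within two kcal/mol for 37% of them. For this reaction the estimate, the median of the other members, is 10.2 kcal/mol. Calculated, the barrier is 17.5 kcal/mol. That lies over the upper end of the span of the card's middle eight tenths. The estimate missed by 7.3 kcal/mol, too low; that is larger than the card's mean error of 2.7 kcal/mol. At the saddle point, C6-C2: between 2.18 Å and 2.34 Å in eight of ten of the card's reactions, 2.25 Å by the card's estimate, 2.16 Å in the calculation; O8-C7: between 2.32 Å and 2.65 Å in eight of ten of the card's reactions, 2.48 Å by the card's estimate, 2.34 Å in the calculation. By how far its bonds have changed, this is an early transition state.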